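`[NH2:4][CH2:3][CH2:5][CH:1]=[CH2:7]`

Notes to self on this one: N4 is a primary amine nitrogen with two hydrogens, H4 being one of them; C3 next to it is a methylene, C5 is a second methylene, and the chain ends in a vinyl group, with C1 bearing one hydrogen and C7 a terminal methylene: `[NH2:4][CH2:3][CH2:5][CH:1]=[CH2:7]>>[NH:4]=[CH2:3].[CH3:7][CH:1]=[CH2:5]`. The steps of one class all share one pattern of changing bonds between the same elements; in this step a carbon-hydrogen bond forms, a carbon-carbon bond breaks, a hydrogen-nitrogen bond breaks, a carbon-carbon single bond becomes a double bond, a carbon-nitrogen single bond becomes a double bond and a carbon-carbon double bond becomes a single bond; the members are steps that start from one molecule, taken from two public data sets and computed anew. The sorting looks at the changing bonds and at which of them share an atom, at nothing beyond in the molecule; the members hold up to 10 non-hydrogen atoms. The one starting molecule is a primary amine on a four-carbon chain with a terminal alkene, and it gives two molecules, methanimine `[CH2:3]=[NH:4]` and propene `[CH2:5]=[CH:1][CH3:7]`. Nothing but hydrogen sits on the reacting atoms outside the chain, and every non-hydrogen atom of the molecule is a reacting atom. H4 moves from nitrogen to carbon: N4-H4 breaks and C7-H4 forms. C3-C5, the bond between the two methylenes, breaks in the same step and splits the chain. C3-N4 rises to a double bond, C1-C5 rises to a double bond, and C7-C1 drops to a single bond. At the saddle point the reacting atoms form a ring of six atoms. C7 ends as a methyl carbon bearing the former H4, N4 as an imine nitrogen with one hydrogen left, and C5 as the new methylene end of propene. Electronic energies in the gas phase, barriers from the minimum at the reactant end of the path; both levels on geometries from B3LYP-D3(BJ)/def2-SVP. This step's barrier reads 47.4 kcal/mol at B3LYP/def2-SVP and 46.3 kcal/mol at B3LYP-D3(BJ)/def2-SVP, a move by -1.1 kcal/mol. For that change the class's median is -0.8 kcal/mol over 62 steps computed alike; eight of ten lie between -1.5 kcal/mol and -0.2 kcal/mol; this step lies inside that span. Take the barrier at B3LYP/def2-SVP of a next step computed alike and add the median of its class; the barrier at B3LYP-D3(BJ)/def2-SVP should lie within 0.7 kcal/mol of that: the sum lay that near in eight of ten or more of the steps counted. Left as it stands, this step's 47.4 kcal/mol at B3LYP/def2-SVP lies 1.1 kcal/mol from its barrier at B3LYP-D3(BJ)/def2-SVP; the sum with the median, 46.6 kcal/mol, is 0.3 kcal/mol off, within the allowance. This step is one of the 62 steps counted.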